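`C[Si](C)(C)C[C:3]1=[CH:8][C:6](=O)[C@H:4]1C#N`

What can be trusted before any number? The drawing can, so start there. The reactant has a four-membered ring. In that ring C6 is a carbonyl carbon, C4 carries a cyano group and one hydrogen, C3 carries a trimethylsilylmethyl group, and C8 carries one hydrogen. The step as drawn is `C[Si](C)(C)C[C:3]1=[CH:8][C:6](=O)[C@H:4]1C#N>>C[Si](C)(C)C/[C:3]([CH:8]=[C:6]=O)=[CH:4]\C#N`.

As drawn, from left to right, this step is an electrocyclic ring opening of a cyclobutenone to a vinylketene.

What has to change between the two sides? C6-C4 breaks. C6-C8 rises to a double bond, C3-C4 rises to a double bond, and C8-C3 drops to a single bond. The cyano group stays on C4.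

What might one conclude from the structures alone? The forecaster reasoned that C6-C4 would be weak in so small a ring. It expected the cyano group on C4 to spread the character building up there as that bond stretched, and that this would lower the barrier somewhat. For the overall energy, the forecaster argued that opening the ring would release something and that trading a ketone for a ketene would cost something. It expected the conjugated chain from the cyano group through the new double bond to the ketene to recover part of that cost. The forecaster concluded that the step would end close to thermoneutral and on the uphill side.

Which barrier, though? The answer needs a kind of energy, a method and a starting point. What follows is electronic energy at ωB97M-V/def2-TZVP on geometries from B3LYP-D3(BJ)/def2-SVP in the gas phase wherever nothing else is named, with each barrier counted from the minimum at the reactant end of the path. The calculation gives a 20.2 kcal/mol barrier in electronic energy above the minimum at the reactant end of the path at ωB97M-V/def2-TZVP//B3LYP-D3(BJ)/def2-SVP in the gas phase. On the height of the climb, the blind forecast of 27.0 kcal/mol for the barrier in electronic energy above the minimum at the reactant end of the path at ωB97M-V/def2-TZVP//B3LYP-D3(BJ)/def2-SVP in the gas phase lies 6.8 kcal/mol over the calculated value.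

What becomes of that number when the method changes and the geometries stay? On the geometries optimised at B3LYP-D3(BJ)/def2-SVP, the saddle point's and those of the minima on both sides, the barrier in electronic energy above the minimum at the reactant end of the path in the gas phase comes to 16.8 kcal/mol at B3LYP-D3(BJ)/def2-SVP, 17.2 kcal/mol at B3LYP-D3(BJ)/6-31G(d), 19.3 kcal/mol at M06-2X/def2-TZVP and 20.2 kcal/mol at ωB97M-V/def2-TZVP. How large is each shift from the method that supplied the geometries? Set against B3LYP-D3(BJ)/def2-SVP, B3LYP-D3(BJ)/6-31G(d)//B3LYP-D3(BJ)/def2-SVP moves the barrier, counted from the minimum at the reactant end of the path, by 0.4 kcal/mol, which counts as about the same, both in electronic energy in the gas phase. Set against B3LYP-D3(BJ)/def2-SVP, M06-2X/def2-TZVP//B3LYP-D3(BJ)/def2-SVP raises the barrier, counted from the minimum at the reactant end of the path, by 2.5 kcal/mol, both in electronic energy in the gas phase.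

And what does a surrounding continuum do to the barrier? Going from the gas phase to a conductor-like polarizable continuum model of acetonitrile at B3LYP-D3(BJ)/def2-SVP, in electronic energy, moves the barrier, counted from the minimum at the reactant end of the path, by 0.6 kcal/mol, which counts as about the same. Does the choice of continuum model alter that answer? Going from the gas phase to the SMD (solvation model based on density) continuum model of acetonitrile at B3LYP-D3(BJ)/def2-SVP, in electronic energy, moves the barrier, counted from the minimum at the reactant end of the path, by 0.9 kcal/mol, which counts as about the same. What about a second medium? Going from the gas phase to a conductor-like polarizable continuum model of toluene at B3LYP-D3(BJ)/def2-SVP, in electronic energy, moves the barrier, counted from the minimum at the reactant end of the path, by 0.3 kcal/mol, which counts as about the same. The other model of that medium remains to be checked. Going from the gas phase to the SMD (solvation model based on density) continuum model of toluene at B3LYP-D3(BJ)/def2-SVP, in electronic energy, moves the barrier, counted from the minimum at the reactant end of the path, by 0.7 kcal/mol, which counts as about the same.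

Where does the step lead? The opening has a reaction energy of -4.3 kcal/mol in electronic energy between the minima at the two ends of the path at ωB97M-V/def2-TZVP//B3LYP-D3(BJ)/def2-SVP in the gas phase. The blind forecast of 3.0 kcal/mol for the reaction energy in electronic energy between the minima at the two ends of the path at ωB97M-V/def2-TZVP//B3LYP-D3(BJ)/def2-SVP in the gas phase lies 7.3 kcal/mol over the calculated value. The step also has a reaction energy of -6.5 kcal/mol in electronic energy between the minima at the two ends of the path at B3LYP-D3(BJ)/def2-SVP in the gas phase.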